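`Br/[CH:6]=[CH:9]/[CH:8]=[CH2:1].O=C1C=CC(=O)[CH:2]=[C:4]1Br`

Bromine sits on C6 and on C4 in `Br/[CH:6]=[CH:9]/[CH:8]=[CH2:1].O=C1C=CC(=O)[CH:2]=[C:4]1Br>>O=C1C=CC(=O)[C@H:2]2[CH2:1][CH:8]=[CH:9][C@@H:6](Br)[C@@:4]12Br`. C6 ends a chain of four carbons, C6, C9, C8 and C1, that carries two double bonds, and C1 is a methylene end. C2 and C4 are the two carbons of a double bond in a six-membered ring, and each stands next to a carbonyl carbon. As drawn, from left to right, this step is a Diels-Alder reaction. Two bonds form, C1-C2 and C6-C4, and a new ring of six atoms closes. C8-C9 rises to a double bond, C1-C8 and C9-C6 drop to single bonds, and C2-C4 drops to a single bond.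

The forecaster reasoned that the two carbonyl groups and the bromine on C4 would pull density from the C2-C4 double bond, and that the bromine on C6 would act as a weak donor. This match should keep the barrier in the range of a simple diene with such a ring. Bringing the bromine-bearing C6 onto the bromine-bearing C4 should add a further cost, and the barrier should then stand above that of an unsubstituted pair. Turning two pi bonds into two sigma bonds should be downhill. The forecaster thought that lost conjugation, a quaternary carbon bearing bromine and two bromines on neighbouring carbons would make the exothermicity smaller than in a simpler case.

The setting, unless another is named: electronic energy, ωB97M-V/def2-TZVP//B3LYP-D3(BJ)/def2-SVP, the gas phase, with a barrier measured from the separated molecules. The saddle point presents a 13.8 kcal/mol barrier in electronic energy above the separated molecules at ωB97M-V/def2-TZVP//B3LYP-D3(BJ)/def2-SVP in the gas phase. For the height of this climb, the blind forecast of 19.0 kcal/mol for the barrier in electronic energy above the separated molecules at ωB97M-V/def2-TZVP//B3LYP-D3(BJ)/def2-SVP in the gas phase turned out 5.2 kcal/mol too high.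

Other kinds of energy give other numbers for the same saddle point. Next comes a 15.4 kcal/mol barrier in electronic energy with zero-point energy above the separated molecules at ωB97M-V/def2-TZVP//B3LYP-D3(BJ)/def2-SVP in the gas phase. The step then shows a 14.7 kcal/mol barrier in enthalpy above the separated molecules at ωB97M-V/def2-TZVP//B3LYP-D3(BJ)/def2-SVP in the gas phase. The free energy of activation is the difference in free energy between the transition state and the chosen starting point, at a given temperature and standard state. The harmonic treatment yields a 29.4 kcal/mol barrier in free energy (harmonic, 1 atm) above the separated molecules at ωB97M-V/def2-TZVP//B3LYP-D3(BJ)/def2-SVP in the gas phase. The treatment of low modes brings a 30.1 kcal/mol barrier in free energy (low modes after Grimme, 1 atm) above the separated molecules at ωB97M-V/def2-TZVP//B3LYP-D3(BJ)/def2-SVP in the gas phase. A change of standard state gives a 27.5 kcal/mol barrier in free energy (harmonic, 1 M) above the separated molecules at ωB97M-V/def2-TZVP//B3LYP-D3(BJ)/def2-SVP in the gas phase. Both changes at once yield a 28.2 kcal/mol barrier in free energy (low modes after Grimme, 1 M) above the separated molecules at ωB97M-V/def2-TZVP//B3LYP-D3(BJ)/def2-SVP in the gas phase.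

The second starting point is the complex that the two partners form. Here the calculation places a 17.2 kcal/mol barrier in electronic energy above the complex of the two partners at ωB97M-V/def2-TZVP//B3LYP-D3(BJ)/def2-SVP in the gas phase. The same saddle point also presents a 20.4 kcal/mol barrier in free energy (harmonic, 1 M) above the complex of the two partners at ωB97M-V/def2-TZVP//B3LYP-D3(BJ)/def2-SVP in the gas phase. Counted from the complex of the two partners the barrier in electronic energy at B3LYP-D3(BJ)/def2-SVP in the gas phase is 6.9 kcal/mol higher than counted from the separated molecules. One caution: in a basis of this size each partner borrows the other's basis functions once the two are close, which lowers the complex and the transition state by a few kcal/mol against the separated molecules (basis-set superposition).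

Now to where the step leads. The step ends with a reaction energy that comes to -43.3 kcal/mol in electronic energy between the separate, relaxed molecules of the two sides at ωB97M-V/def2-TZVP//B3LYP-D3(BJ)/def2-SVP in the gas phase. The blind forecast of -27.0 kcal/mol for the reaction energy in electronic energy between the separate, relaxed molecules of the two sides at ωB97M-V/def2-TZVP//B3LYP-D3(BJ)/def2-SVP in the gas phase turned out 16.3 kcal/mol too high. The path itself has a reaction energy that comes to -39.9 kcal/mol in electronic energy between the minima at the two ends of the path at ωB97M-V/def2-TZVP//B3LYP-D3(BJ)/def2-SVP in the gas phase. The same path also carries a reaction energy that comes to -36.0 kcal/mol in electronic energy between the minima at the two ends of the path at B3LYP-D3(BJ)/def2-SVP in the gas phase.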